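The forecaster had the drawn structures, the bonds that change, the level and the medium before it, and it saw no number of the calculation. The step as drawn is `CC(C)C[C:8]#[C:4][CH2:6][O:7][S:5]C(C)C>>CC(C)C[C:8](=[C:4]=[CH2:6])[S@@:5](C(C)C)=[O:7]`.

As drawn, from left to right, this step is a [2,3]-sigmatropic rearrangement of a propargylic sulfenate to an allenyl sulfoxide.

What can be read off the drawing? An isobutyl group stands on C8, C8 is triply bonded to C4, C4 is joined to the methylene carbon C6, C6 to O7 and O7 to S5, and S5 carries an isopropyl group. One bond forms, C8-S5, and one breaks, C6-O7. In the product, C6 is the methylene end of an allene with C4 at its centre, and C8 carries the isobutyl group and S5. As drawn, C4-C6 rises to a double bond, O7-S5 rises to a double bond, and C8-C4 goes from triple to double. The reacting atoms form a ring of five atoms at the transition state.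

How high should the step be? The forecaster reasoned that no charges needed to build up and that the electrons would flow in a closed loop. It concluded that the barrier should stay below the cost of a heterolytic bond cleavage, and it guessed a figure.

Where should the transition state lie on the path? The forecaster reasoned that the sulfur-oxygen single bond of the reactant would give way to a much stronger sulfoxide bond. It reasoned that a carbon-sulfur bond would replace a carbon-oxygen bond that it mistook for the weaker of the two, though a carbon-oxygen single bond is normally the stronger. It expected the change from triple bond to allene to cost a little, and it judged the step clearly downhill. The forecaster concluded that the transition state would be early.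

What about the two distances? The forecaster expected C6-O7 to be stretched and still short of broken. It expected C8-S5 to be long at the transition state because sulfur would make a long bond even in the product. The forecaster guessed one distance for each.

Now the calculation. Unless the sentence names something else, read every energy as electronic energy at ωB97M-V/def2-TZVP on geometries from B3LYP-D3(BJ)/def2-SVP in the gas phase and every barrier as measured from the minimum at the reactant end of the path.

How high is the climb? The calculation gives a 24.9 kcal/mol barrier above the minimum at the reactant end of the path, in electronic energy at ωB97M-V/def2-TZVP//B3LYP-D3(BJ)/def2-SVP in the gas phase. The blind forecast of 16.0 kcal/mol for the barrier in electronic energy above the minimum at the reactant end of the path at ωB97M-V/def2-TZVP//B3LYP-D3(BJ)/def2-SVP in the gas phase turned out 8.9 kcal/mol too low.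

What happens to the bond that breaks? The reactant has C6-O7 measuring 1.43 Å at the reactant end of the path. Next comes C6-O7 measuring 1.93 Å at the transition state. The forecast of 1.95 Å for C6-O7 turned out 0.02 Å too long, which counts as a hit.

And the bond that forms? The optimised product has C8-S5 measuring 1.85 Å at the product end of the path. The computed saddle point has C8-S5 measuring 2.34 Å at the transition state. The forecast of 2.45 Å for C8-S5 turned out 0.11 Å too long, which counts as a hit.

Is there any stop along the way? The path has a single stage. The saddle point carries a single imaginary frequency of 287i cm-1. C8-S5 makes up 36% of the stretching of the two forming and breaking bonds in the imaginary mode, and C6-O7 makes up 64% of the stretching of the two forming and breaking bonds in the imaginary mode.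

The last question concerns the look of the transition state, and it needs two terms: by bond order is meant the Wiberg bond order in the IAO basis, by charge the IAO charge, at B3LYP-D3(BJ)/def2-SVP. The saddle point shows a bond order of 0.37 for C8-S5 at the transition state and a bond order of 0.45 for C6-O7. Elsewhere in the ring stand a bond order of 1.44 for C4-C6, a bond order of 1.13 for O7-S5 and a bond order of 2.30 for C8-C4. How far have the two bonds on the drawn list come? C8-S5 has made 46% of its change in bond order, and C6-O7 has made 53% of its change in bond order. On average the two forming and breaking bonds stand at 50% of their change in bond order. Beside that stands a synchronicity of 0.93 at the transition state. The blind forecast that the transition state would be early does not hold: this is a central transition state.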